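A: Here is the step: `Cc1nc(Cl)c2nnn(-c3cccc([C:5](C)=[O:4])c3)c2n1.[RuH:1]<-1<-2<-3<-4<-5<-6(<-[c]7([cH]5[c]4(C)[cH]1[c]2(C)[cH]37)C)[N](S(=O)(c1ccc(C)cc1)=O)CC[NH2:6]6>>Cc1nc(Cl)c2nnn(-c3cccc([C@@H:5](C)[OH:4])c3)c2n1.[Ru:1]<-1<-2<-3<-4<-56(<-[cH]7[c]5([cH]4[c]1(C)[cH]3[c]27C)C)[N](S(=O)(c1ccc(cc1)C)=O)CC[NH:6]6`. As the drawing has it, C5-H1 and O4-H6 form while Ru1-H1 and N6-H6 break.

B: The step is a transfer of two hydrogens, one from ruthenium and one from nitrogen, to a carbonyl group.

A: What sits on the metal?

B: The ligands of Ru1 at the start include mesitylene and a tosylated ethylenediamine. H1 is on Ru1, H6 is on N6, and N6 is bonded to Ru1. The tosyl group sits on the other nitrogen of the diamine, and that nitrogen is bonded to Ru1 as well. The carbonyl C5-O4 carries a methyl group and a benzene ring. That ring bears a fused triazole and pyrimidine pair, which carries a chlorine and a methyl group. The product drawn is a secondary alcohol. A neural network potential named OrbMol v2 provided the energies and structures.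

A: Do the partners drift apart, or do they meet as a pair?

B: The two molecules lie together as one complex at the start and at the end.

A: How does the ketone meet the metal complex?

B: In the arrangement computed, the aromatic ring on C5 faces the ring ligand of Ru1.

A: Do the hydrogens travel in a single stage, or does one go first?

B: A stop on the way, at an ion pair in which only the hydride has moved, is not ruled out by this method, and it would mean a second saddle point.

A: How far has each hydrogen got on its way?

B: At the transition state C5-H1 stands at 1.21 Å, and Ru1-H1 reads 1.92 Å at the saddle. O4-H6 stands at 1.34 Å at the saddle point, and N6-H6 is 1.17 Å at the transition state. At the saddle point the hydride lies nearer to carbon than to the metal but still bridges both, and the proton is on the move.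

A: How do the carbonyl and the metal look there?

B: O4-C5 is 1.33 Å in the transition state, and Ru1-N6 is 2.09 Å at the saddle point.

A: Do the hydrogens travel in a line between their partners?

B: At the transition state the angle Ru1-H1-C5 comes to 147°, and the angle N6-H6-O4 is 164° in the transition state.

A: And the geometry of the other points?

B: Bond lengths at the start and the end are left out, as too few were checked.

A: How does the energy run along the step?

B: OrbMol v2 approximates ωB97M-V/def2-TZVPD; a small network trained at that level on similar steps corrected the electronic energies. Zero-point energy is left out of the electronic energies, while a hydrogen moves in this step. Gas-phase electronic energy is meant, measured from the starting minimum. The step needs a climb of 13.8 kcal/mol to the saddle point. One conformer and arrangement of the partners was followed, and a lower one is not ruled out.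

A: Where does the energy stand at the finish?

B: The step ends 1.4 kcal/mol above its start, with a return barrier of 12.4 kcal/mol.

A: Does this cover the whole cycle?

B: The other steps of the cycle were not computed.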